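`C[C:5]#[N+:6][O-:7].O=C/[CH:3]=[CH:1]/C(F)(F)F>>C[C:5]1=[N:6][O:7][C@H:1](C(F)(F)F)[C@H:3]1C=O`

`C[C:5]#[N+:6][O-:7].CO/[CH:1]=[CH:3]/C=O>>CO[C@H:1]1[O:7][N:6]=[C:5](C)[C@@H:3]1C=O`

As drawn, from left to right, either reaction is a 1,3-dipolar cycloaddition of a nitrile oxide to an alkene.

The trifluoromethyl member and the methoxy member share one dipole, acetonitrile oxide: a linear chain of C5, N6 and O7, with a methyl group on C5, a formal positive charge on N6 and a formal negative charge on O7. They also share the main features of the alkene partner, an aldehyde in which the formyl group stands on C3 and the double bond C3-C1 is drawn trans. In both reactions, two bonds form: C5-C3 and O7-C1. C3-C1 drops to a single bond, and C5-N6 goes from a triple bond to a double bond as drawn. No bond breaks.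

The one group that is changed sits on C1, an atom that receives a new bond and lies next to C3. In the trifluoromethyl member, that group is joined to C1 through its carbon; in the methoxy member, through its oxygen. Each product is a 4,5-dihydroisoxazole, a ring of five atoms running C5, N6, O7, C1, C3. It carries the methyl group on C5, the formyl group on C3 and the changed group on C1, with C1 and C3 drawn as stereocentres.

Both members' barriers are counted from the separated molecules; the kind of energy and the medium stay the same throughout: electronic energy, in the gas phase; each structure is the one optimised at B3LYP-D3(BJ)/def2-SVP, whatever the level of its energy; at 1.0 kcal/mol or less a gap counts as too close to call.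

At B3LYP-D3(BJ)/def2-SVP one finds a barrier of 3.6 kcal/mol for the trifluoromethyl member and of 6.9 kcal/mol for the methoxy member; between the two lies a gap of 3.3 kcal/mol, the trifluoromethyl member being the lower.

At ωB97M-V/def2-TZVP the calculation gives 7.7 kcal/mol for the trifluoromethyl member and 10.7 kcal/mol for the methoxy member, a gap of 3.0 kcal/mol with the trifluoromethyl member as the lower.

The trifluoromethyl member's barrier moves by +4.1 kcal/mol from B3LYP-D3(BJ)/def2-SVP to ωB97M-V/def2-TZVP, the methoxy member's by +3.8 kcal/mol: the gap (the methoxy member's barrier less the trifluoromethyl member's) goes from +3.3 kcal/mol to +3.0 kcal/mol and so moves by 0.3 kcal/mol.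

Across 781 counted pairs of 884 reactions in this class, barriers move by 4.8 kcal/mol in the median, gaps by 0.3 kcal/mol, each taken without its sign; in eight of ten pairs the gap moves by 0.6 kcal/mol at most; among the 445 pairs with a called gap at B3LYP-D3(BJ)/def2-SVP the order is the same at ωB97M-V/def2-TZVP for 409, the other way round for none and too close to call for 36; this pair is one of those counted.

When a further pair of the class is taken up, carry the gap over from B3LYP-D3(BJ)/def2-SVP to ωB97M-V/def2-TZVP unchanged and allow 0.6 kcal/mol, which covers eight cases of ten; the barriers themselves move at least twice as far: 4.8 kcal/mol in the median against 0.3 kcal/mol; these numbers leave aside how near either level comes to the truth.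

Worked on this pair: a move of 0.3 kcal/mol, within the 0.6 kcal/mol that eight of ten keep; the order of the two holds, with the trifluoromethyl member the lower at B3LYP-D3(BJ)/def2-SVP as at ωB97M-V/def2-TZVP.

How often such an estimate holds was counted on some computed cases of the class; for further cases it may hold less often.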